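Which bonds change in the step `[H]/N=[C:9](N)\[CH:5]=[N:4]\[H]>>[H]/N=[C:9](N)\[NH+:4]=[C-:5]\[H]`, and what barrier does the calculation assign it? Three atoms react as drawn: C9 carries an imino group and an amino group, its neighbour C5 carries one hydrogen, and N4, bonded to C5, carries one hydrogen. A carbon-nitrogen bond forms and a carbon-carbon bond breaks: this pattern the step shares with the other members of its class, steps that start from one molecule, all from two public data sets, all recomputed at one level. Of a structure only the changing bonds, and which of them have an atom in common, decide on membership; 10 non-hydrogen atoms is the largest member's size. The reactant is a single open-chain molecule of two carbon and three nitrogen atoms, neutral and free of formal charges. Along its chain C9 is joined to C5 by a single bond, and C5 to N4 by a double bond, which places N4 at the end of the chain, two bonds from C9. C5 stands between the two atoms that become bonded. The bonds that change share the atom C9: C9-N4 forms and C9-C5 breaks. N4 replaces C5 as the neighbour of C9, and the atom sequence of the chain reads C9, N4, C5 in the product `[H]/[C-:5]=[NH+:4]/[C:9](N)=N\[H]`, an isomer of the reactant. There N4 bears C9, its hydrogen and a double bond to C5, with a formal positive charge. C5, now the end of the chain, bears its hydrogen and that double bond, with a formal negative charge. The two barriers are taken from the minimum at the reactant end of the path; one level serves throughout, B3LYP-D3(BJ)/def2-SVP, for geometries and harmonic frequencies too; free energies are for an ideal gas at 1 atm, 298.15 K; in this class one molecule passes through the saddle point. From electronic to Gibbs free energy a barrier adds three changes: zero-point energy, thermal enthalpy, and entropy times minus the temperature. -1.9 kcal/mol: that is the correction of this step, whose barrier is 83.1 kcal/mol in electronic energy and 81.2 kcal/mol in free energy. Among 250 steps of this class the correction runs from -3.3 kcal/mol to -1.3 kcal/mol in four cases of five, with -2.0 kcal/mol as its median; the step told here lies inside that range. With only the electronic barrier of a further step in hand: take off 2.0 kcal/mol, keep 1.3 kcal/mol as margin; at least four of five counted steps lay inside. For this step the median correction gives 81.1 kcal/mol, the computed barrier 81.2 kcal/mol: a gap of 0.1 kcal/mol, inside the margin.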